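`C[C@@:5]1([CH:9]=O)[CH:2]=[CH:6][CH:4]=[C:3]1Cl>>C[C:5]1=[C:3](Cl)[CH:4]=[CH:6][C@H:2]1[CH:9]=O`

`C[C@:5]1([CH:9]=O)[CH:2]=[CH:6][CH:4]=[C:3]1C(F)(F)F>>C[C:5]1=[C:3](C(F)(F)F)[CH:4]=[CH:6][C@@H:2]1[CH:9]=O`

The two reactions shown share their class: either one, taken from left to right as drawn, is a [1,5]-sigmatropic shift of an acyl group around a cyclopentadiene ring.

The chloro member and the trifluoromethyl member differ at one position: C3 carries a chlorine atom in the chloro member and a trifluoromethyl group in the trifluoromethyl member. The left-hand side of each reaction is a five-membered carbocycle in which C5 bears a methyl group and the formyl group, whose carbon is C9, while C2 bears a hydrogen atom. Its ring double bonds are C2-C6 and C4-C3. On the right-hand side of each reaction, the formyl group stands on C2, beside that hydrogen atom, and C5 bears the methyl group alone. The right-hand side has the new bond C9-C2, and C9-C5 is lost. In the ring, C5-C3 rises to a double bond, as does C6-C4; C2-C6 drops to a single bond, as does C4-C3. The varied group stands on C3 on each side, an atom of both C5-C3 and C4-C3. On the left-hand side, C3 is next to C5, the atom that holds C9. On the right-hand side, C9 is further off: C5 stands between C3 and C2, the atom that holds C9 there.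

Structures are not part of the comparison: reactants and products are the gas-phase ones in both media; the four reaction energies are electronic energies, computed at B3LYP-D3(BJ)/def2-SVP; lower means more negative or less positive, and a lower member is named only where the two differ by more than 1.0 kcal/mol; a reaction energy is, for both members, the difference between the reactant and the product, each at its lowest located minimum, left-hand side subtracted from right-hand side.

In the gas phase the chloro member shows a reaction energy of -1.4 kcal/mol, the trifluoromethyl member one of 0.7 kcal/mol; the two differ by 2.1 kcal/mol, with the chloro member the lower.

Taken in a conductor-like polarizable continuum model of acetonitrile, the reaction energy is -1.7 kcal/mol in the chloro member's case and 0.7 kcal/mol in the trifluoromethyl member's: the chloro member is lower in reaction energy by 2.4 kcal/mol.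

Run the trifluoromethyl member's reaction forwards and the chloro member's backwards, on paper: the energy of that exchange is the trifluoromethyl member's reaction energy less the chloro member's.

The chloro member's reaction energy shifts by -0.3 kcal/mol between the gas phase and the conductor-like model of acetonitrile; the trifluoromethyl member's shifts by 0.0 kcal/mol; the difference reads +2.1 kcal/mol in the gas phase and +2.4 kcal/mol in the conductor-like model of acetonitrile and so changes by 0.3 kcal/mol.

The count for this class covers 126 pairs built from 121 reactions: signs aside, the median is 0.3 kcal/mol for a reaction energy's shift and 0.2 kcal/mol for a difference's change, and 0.6 kcal/mol bounds the change in eight pairs out of ten; ranking is possible in the gas phase for 60 pairs: in the conductor-like model of acetonitrile the ranking comes out the same in 53, opposite in none, too close to call in 7; that count includes this pair.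

On a further pair from this class, the difference in the gas phase is kept as the estimate in the conductor-like model of acetonitrile, with 0.6 kcal/mol either way covering eight cases out of ten; the lower member stays the lower in 53 of 60 pairs that can be ranked; for a single reaction energy the median shift is 0.3 kcal/mol, above the difference's 0.2 kcal/mol yet under two times that; what is measured is the change of medium, not the error of the continuum model.

For this pair the rule is off by 0.3 kcal/mol, a miss within the 0.6 kcal/mol that covers eight pairs in ten; in the gas phase as in the conductor-like model of acetonitrile, the lower reaction energy belongs to the chloro member.

How often such an estimate holds was counted on some computed cases of the class; for further cases it may hold less often.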